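In the reactant of `C[C:8]#[N+:6][CH-:2]/[C:4](C)=[C:9](/c1cccnc1)[CH3:7]>>C/[CH:8]=[N:6]/[CH:2]=[C:4](/C)[C:9](c1cccnc1)=[CH2:7]`, C8 carries a methyl group and is triple-bonded to N6, which bears the formal positive charge. N6 is joined to C2, a carbon with one hydrogen and the formal negative charge. C2 is bonded to C4, which carries a second methyl group and a double bond to C9. C9 carries a pyridine ring and the methyl carbon C7, which holds H7 among its three hydrogens.

As drawn, from left to right, this step is a [1,6] shift of hydrogen from a methyl group, cis to the dipole on the far carbon of the vinyl group, to the nitrile carbon of a C-vinyl nitrile ylide, giving a 2-azatriene.

The H7-C7 bond breaks and the H7-C8 bond forms. C7-C9 rises to a double bond, C4-C2 rises to a double bond, and C9-C4 drops to a single bond. New in the product are a hydrogen on C8, which now has a double bond to N6 beside its methyl group, and a methylene end at C7; both formal charges are gone.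

The class here is one where one molecule passes through the saddle point; the barriers stand above the reactant at its lowest located minimum, and B3LYP-D3(BJ)/def2-SVP, gas phase, supplied energies, geometries and harmonic frequencies. A barrier with zero-point energy is the electronic barrier plus the change in the energy that vibrations retain at absolute zero. The electronic barrier of this step, 11.5 kcal/mol, becomes 9.4 kcal/mol with zero-point energy: the correction amounts to -2.1 kcal/mol. With 166 of the class's steps counted the median correction is -2.2 kcal/mol; four in five range from -2.5 kcal/mol to -2.0 kcal/mol; the step told here lies inside that range. To estimate a further step of this class, take 2.2 kcal/mol off its electronic barrier and expect to be within 0.3 kcal/mol, as for at least four in five counted steps. Checked on this step itself: 9.3 kcal/mol from the rule, 9.4 kcal/mol from the calculation, a distance of 0.1 kcal/mol, inside the margin.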